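What could anyone see before a calculation, and what could nobody see? The drawing was there: `FC(F)[C:2]1=[CH:7]CCC1.C[C:3](=[O:4])[O:9][OH:6]>>FC(F)[C@@:2]12CCC[C@@H:7]1[O:6]2.C[C:3]([OH:4])=[O:9]`. It holds atoms and connections, and it holds no energy and no distance. The step drawn here, read from left to right, is an epoxidation of an alkene by a peracid (the Prilezhaev reaction). Partner A is `FC(F)[C:2]1=[CH:7]CCC1`, which bears C2 and C7, and partner B is `C[C:3](=[O:4])[O:9][OH:6]`, which bears H6, C3, O4, O6 and O9. In partner A, C2 and C7 are the two ends of the double bond in a five-membered ring, and C2 carries the difluoromethyl group. C2-O6 and C7-O6 form. O6-O9 breaks, and H6 passes from O6 to O4: O6-H6 breaks and H6-O4 forms.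

What can be reasoned from that much? The forecaster reasoned that the difluoromethyl group would withdraw electron density from the double bond. The forecaster argued that this should make the alkene a poorer nucleophile toward the electrophilic oxygen. The forecaster concluded that the barrier should stand above that of a simple trisubstituted alkene. The forecaster reasoned that positive charge building at C2 would be destabilised by the adjacent group, so C2-O6 should be the longer of the two forming carbon-oxygen bonds, but this runs the usual rule backwards: the longer bond goes to the carbon that better bears positive charge. The forecaster expected the proton transfer to trail the oxygen transfer, with H6 still largely bound to O6 and O6-H6 only slightly stretched. The forecaster concluded that the transition state would be early, because the carbon-oxygen bonds should still be long and the hydrogen should have moved very little.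

Each of these claims needs a number of its own, and the height of the climb comes first. The setting, unless another is named: electronic energy, ωB97M-V/def2-TZVP//B3LYP-D3(BJ)/def2-SVP, the gas phase, with a barrier measured from the separated molecules. One figure for the climb is a barrier of 10.3 kcal/mol in electronic energy above the separated molecules at B3LYP-D3(BJ)/def2-SVP in the gas phase. The second figure is a barrier of 22.8 kcal/mol in electronic energy above the separated molecules at ωB97M-V/def2-TZVP//B3LYP-D3(BJ)/def2-SVP in the gas phase. The blind forecast of 18.0 kcal/mol for the barrier in electronic energy above the separated molecules at ωB97M-V/def2-TZVP//B3LYP-D3(BJ)/def2-SVP in the gas phase turned out 4.8 kcal/mol too low.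

Where does the energy of the climb go? The electronic distortion energy of partner B at B3LYP-D3(BJ)/def2-SVP in the gas phase, 28.7 kcal/mol, is larger than that of partner A, 2.3 kcal/mol. Opposite these costs stands an electronic interaction energy of -20.6 kcal/mol between the two distorted partners at the transition state at B3LYP-D3(BJ)/def2-SVP in the gas phase. And what lies between the two ends of the step? Here the calculation puts a reaction energy that comes to -53.4 kcal/mol in electronic energy between the separate, relaxed molecules of the two sides at ωB97M-V/def2-TZVP//B3LYP-D3(BJ)/def2-SVP in the gas phase. Does the path pause anywhere on the way? The path runs in one stage.

Now the saddle point itself, and here a definition is needed. The charges are IAO charges and the bond orders are of Wiberg's kind, in the IAO basis, at B3LYP-D3(BJ)/def2-SVP. How much charge has crossed from one partner to the other? Partner A has given up 0.35 e of charge at the transition state, and partner B has taken up 0.35 e of charge at the transition state.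

How close has O6 come to C2? The optimised structure has C2-O6 at 1.98 Å at the transition state. The forecast of 2.20 Å for C2-O6 turned out 0.22 Å too long. At the neighbouring carbon, C7-O6 at the transition state, 2.17 Å, is longer than C2-O6, 1.98 Å. The forecast that C2-O6 would be the longer bond does not hold. And the proton, has it left O6? The path starts with O6-H6 at 0.99 Å at the reactant end of the path and reaches O6-H6 at 1.02 Å at the transition state. The forecast of 1.05 Å for O6-H6 turned out 0.03 Å too long, which counts as a hit. On the far side of the proton, O6-H6 at the transition state, 1.02 Å, is shorter than H6-O4, 1.59 Å. What of the bond that has to break on partner B? In the calculation it goes from O6-O9 at 1.43 Å at the reactant end of the path to O6-O9 at 1.86 Å at the transition state.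

Lengths leave open how far each change has gone, and the bond orders answer that. O6-O9 has made 49% of its change in bond order, while C2-O6 has made 36% of its change in bond order. C7-O6 has made 29% of its change in bond order, and H6-O4 has made 17% of its change in bond order. O6-H6 has made 13% of its change in bond order. What about the two bonds of the proton along the path? Along the path H6-O4 and O6-H6 change together. The several forming and breaking bonds have made 29% of their change in bond order on average at the transition state. The blind forecast that the transition state would be early holds: the transition state is early.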